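`CO[C@H:7]1[CH2:4][C:8](C(F)(F)F)=[N:2]1>>CO/[CH:7]=[N:2]/[C:8](C(F)(F)F)=[CH2:4]`

`CCC[C@H:7]1[CH2:4][C:8](C(F)(F)F)=[N:2]1>>CCC/[CH:7]=[N:2]/[C:8](C(F)(F)F)=[CH2:4]`

The two reactions shown share their class: either one, taken from left to right as drawn, is a four-electron ring opening of a 1-azetine.

Both the methoxy member and the propyl member have the same core on the left-hand side: a four-membered ring made of N2, C7, C4 and C8, with a carbon-nitrogen double bond between C8 and N2, a methylene at C4 and a trifluoromethyl group on C8. On the right-hand side of each reaction the ring is gone, and an open chain stands in its place, running C7, N2, C8, C4, with C4 as a terminal methylene. The bond changes are the same for both members. C4-C7 breaks. C8-N2 drops to a single bond. N2-C7 rises to a double bond. C4-C8 rises to a double bond. No pair of atoms that is unbonded on the left-hand side is joined on the right-hand side. The one group that differs is the substituent on C7: methoxy, attached through its oxygen, in the methoxy member, and propyl, attached through a carbon, in the propyl member. On the left-hand side this group sits on a ring carbon, directly on one end of the C4-C7 bond. On the right-hand side it sits on the same atom, now the carbon end of the N2-C7 double bond.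

Lower means further towards the negative; at 1.0 kcal/mol or less apart, two reaction energies are too close to call; gas phase and electronic energy are common to the four reaction energies; for both members the reaction energy is taken between the reactant and the product, each at its lowest located minimum, right-hand side less left-hand side; the same structures, those optimised at B3LYP-D3(BJ)/def2-SVP, are used at both levels.

The methoxy member has a reaction energy of -17.7 kcal/mol at M06-2X/def2-TZVP, the propyl member one of -7.3 kcal/mol: a difference of 10.4 kcal/mol, and the methoxy member lies lower.

At ωB97M-V/def2-TZVP the reaction energy of the methoxy member is -15.1 kcal/mol and that of the propyl member -5.5 kcal/mol, so that the methoxy member lies 9.6 kcal/mol lower.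

The difference, the propyl member's reaction energy less the methoxy member's, is itself a reaction energy: that of a formal exchange, the propyl member's reaction run forwards and the methoxy member's run backwards.

The step from M06-2X/def2-TZVP to ωB97M-V/def2-TZVP changes the reaction energy of the methoxy member by +2.6 kcal/mol and that of the propyl member by +1.8 kcal/mol; that takes the difference from +10.4 kcal/mol to +9.6 kcal/mol: a change of 0.8 kcal/mol.

Within the class (399 counted pairs from 336 reactions), one reaction energy shifts by 2.1 kcal/mol and a pair's difference by 0.2 kcal/mol (median sizes); in eight pairs out of ten the difference changes by 0.6 kcal/mol at most; a lower member is named at M06-2X/def2-TZVP in 296 pairs; at ωB97M-V/def2-TZVP that member stays lower in 273, gives way in none, and the call is too close in 23; this pair is one of the pairs counted for the class.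

If a further pair from the class is to be judged, take the difference at ωB97M-V/def2-TZVP to be its value at M06-2X/def2-TZVP: within 0.6 kcal/mol of that value eight times out of ten; the lower member stays the lower in 273 of 296 pairs that can be ranked; a difference changes by 0.2 kcal/mol in the median, a reaction energy on its own shifts by 2.1 kcal/mol: at least twice as much; what is measured is the change of level, not the error of either level.

In this pair the difference changes by 0.8 kcal/mol, outside the rule's 0.6 kcal/mol; the methoxy member stays the lower member, at M06-2X/def2-TZVP and at ωB97M-V/def2-TZVP.

How often such an estimate holds was counted on some computed cases of the class; for further cases it may hold less often.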